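`[CH2:4]=[N+:7]=[N-:1].FC(F)(F)[C:8]#[N:3]>>FC(F)(F)[C:8]1=[N:3][N:1]=[N:7][CH2:4]1`

`C[CH:4]=[N+:7]=[N-:1].FC(F)(F)[C:8]#[N:3]>>C[C@H:4]1[N:7]=[N:1][N:3]=[C:8]1C(F)(F)F`

Each of the two reactions drawn here, read from left to right, is a 1,3-dipolar cycloaddition of a diazo compound to a cyano group.

Same in both the hydrogen member and the methyl member: the partner is trifluoroacetonitrile, a cyano group whose carbon C8 carries a trifluoromethyl group, with N3 at the far end of the triple bond. The diazo unit is also common to both, a chain C4, N7, N1 with a formal positive charge on N7 and a formal negative charge on N1. The hydrogen member starts from diazomethane, the methyl member from diazoethane. Two bonds form in each: C4-C8 joins the diazo carbon to the cyano carbon, and N1-N3 joins the terminal diazo nitrogen to the cyano nitrogen. No bond breaks outright. C4-N7 drops to a single bond, and C8-N3 drops from a triple to a double bond. The one group that changes sits on C4, an atom that gains a bond: the hydrogen member has two hydrogens there, the methyl member one hydrogen and a methyl group. Each product is a neutral five-membered ring of C4, C8, N3, N1 and N7, three nitrogens in a row and two carbons, with the trifluoromethyl group on C8. In the methyl member's product, C4 is a stereocentre.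

Two barriers that lie 1.0 kcal/mol or less apart count as too close to call; every barrier below is computed at B3LYP-D3(BJ)/def2-SVP in the gas phase; one set of geometries, from B3LYP-D3(BJ)/def2-SVP, serves both kinds of energy, and the harmonic frequencies come from there too; either member's barrier starts from the separated molecules; the free energies are for 298.15 K, each molecule taken as an ideal gas at 1 atm; two freely moving molecules have become one body at the saddle point, which trades translation and rotation for vibration, and the free energy counts this trade where the electronic energy does not.

In electronic energy one finds a barrier of 7.3 kcal/mol for the hydrogen member and of 4.7 kcal/mol for the methyl member: the methyl member has the lower barrier, by 2.6 kcal/mol.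

In free energy the barrier is 19.4 kcal/mol for the hydrogen member and 18.4 kcal/mol for the methyl member; the gap, 1.0 kcal/mol, is too close to call.

The change from electronic energy to free energy moves the hydrogen member's barrier by +12.1 kcal/mol and the methyl member's by +13.7 kcal/mol; the methyl member's barrier less the hydrogen member's makes a gap of -2.6 kcal/mol before the change and of -1.0 kcal/mol after, a move of 1.6 kcal/mol.

Across 32 counted pairs of 31 reactions in this class, 13.7 kcal/mol is the median size of a barrier's move and 0.7 kcal/mol that of a gap's; eight of ten gaps move by 1.2 kcal/mol or less; where the gap is called in electronic energy, in 23 pairs, the order holds in free energy in 17, turns in none and is too close to call in 6; this pair is among those counted.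

Turning to a further pair of the class, the gap in electronic energy stands for the gap in free energy, give or take 1.2 kcal/mol in eight cases of ten; a single barrier is another matter: its median move, 13.7 kcal/mol, is at least twice the gap's, 0.7 kcal/mol; none of these numbers says how accurate the harmonic treatment is.

Worked on this pair: a move of 1.6 kcal/mol, beyond the allowance of 1.2 kcal/mol; the order of the two is called in electronic energy and too close to call in free energy.

How often such an estimate holds was counted on some computed cases of the class; for further cases it may hold less often.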